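The drawing `C[C:9](=[O:1])[C:2](c1ccccn1)=[C:5]=[O:7].C[C:6]#[C:3]C>>C[c:9]1[o:1][c:6](C)[c:3](C)[c:5](=[O:7])[c:2]1-c1ccccn1` places a methyl group on C9, which also carries the carbonyl oxygen O1, and a pyridine ring on C2, joined through the ring carbon next to its nitrogen. C2 is bonded to both C9 and C5, and C5 is the central carbon of the ketene unit, with O7 at its end. In the alkyne each of the two carbons, C6 and C3, bears one methyl group. The step drawn here, read from left to right, is a [4+2] cycloaddition of an alpha-oxoketene with an alkyne to a 4H-pyran-4-one.

Two bonds form, O1-C6 and C5-C3, and the drawn product holds a ring of six atoms: O1, C6, C3, C5, C2 and C9. In that product O1-C9 drops to a single bond, C2-C5 drops to a single bond, C3-C6 drops from a triple to a double bond and C9-C2 gains double-bond character. O7 stays on C5 as the carbonyl oxygen of the ring, the pyridine ring stays on C2, and the three methyl groups stay on C9, C6 and C3.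

The saddle point of this step and the minima on both sides were optimised at B3LYP-D3(BJ)/def2-SVP; every other level discussed here is a single point on those geometries. Three questions are open. How high does the saddle point stand above the separated molecules? By how much does that number differ from one level to another? What reaction energy belongs to the step? What follows is electronic energy at B3LYP-D3(BJ)/def2-SVP in the gas phase wherever nothing else is named, with each barrier counted from the separated molecules.

The differences come first, taken from one functional to the next. Opening the series, going from B3LYP-D3(BJ)/def2-SVP to B3LYP/6-31G(d)//B3LYP-D3(BJ)/def2-SVP, in electronic energy in the gas phase, raises the barrier, counted from the separated molecules, by 6.2 kcal/mol. The next single point brings a new name: going from B3LYP-D3(BJ)/def2-SVP to M06-2X/6-311+G(d,p)//B3LYP-D3(BJ)/def2-SVP, in electronic energy in the gas phase, raises the barrier, counted from the separated molecules, by 5.3 kcal/mol. Two levels that share a functional then stand as a pair, and for the one with the split-valence basis set, going from B3LYP-D3(BJ)/def2-SVP to ωB97X-D/def2-SVP//B3LYP-D3(BJ)/def2-SVP, in electronic energy in the gas phase, raises the barrier, counted from the separated molecules, by 4.1 kcal/mol. For its partner, going from B3LYP-D3(BJ)/def2-SVP to ωB97X-D/def2-TZVP//B3LYP-D3(BJ)/def2-SVP, in electronic energy in the gas phase, raises the barrier, counted from the separated molecules, by 7.4 kcal/mol. The series closes with the remaining level, where going from B3LYP-D3(BJ)/def2-SVP to ωB97M-V/def2-TZVP//B3LYP-D3(BJ)/def2-SVP, in electronic energy in the gas phase, raises the barrier, counted from the separated molecules, by 6.1 kcal/mol.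

The barriers themselves come in the same order, beginning from the level of the geometry. There the calculation finds a barrier of 17.7 kcal/mol in electronic energy above the separated molecules at B3LYP-D3(BJ)/def2-SVP in the gas phase. The single point that opened the series gives a barrier of 23.9 kcal/mol in electronic energy above the separated molecules at B3LYP/6-31G(d)//B3LYP-D3(BJ)/def2-SVP in the gas phase. Its successor comes out with a barrier of 22.9 kcal/mol in electronic energy above the separated molecules at M06-2X/6-311+G(d,p)//B3LYP-D3(BJ)/def2-SVP in the gas phase. The pair with the shared functional has a barrier of 21.8 kcal/mol in electronic energy above the separated molecules at ωB97X-D/def2-SVP//B3LYP-D3(BJ)/def2-SVP in the gas phase, and then a barrier of 25.1 kcal/mol in electronic energy above the separated molecules at ωB97X-D/def2-TZVP//B3LYP-D3(BJ)/def2-SVP in the gas phase. The last entry for this saddle point is a barrier of 23.8 kcal/mol in electronic energy above the separated molecules at ωB97M-V/def2-TZVP//B3LYP-D3(BJ)/def2-SVP in the gas phase.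

Now the two ends of the step, the separated reactants and the pyranone ring. The level of the geometry yields a reaction energy of -59.5 kcal/mol in electronic energy between the separate, relaxed molecules of the two sides at B3LYP-D3(BJ)/def2-SVP in the gas phase. The single points follow in the order used above, opening with a reaction energy of -52.0 kcal/mol in electronic energy between the separate, relaxed molecules of the two sides at B3LYP/6-31G(d)//B3LYP-D3(BJ)/def2-SVP in the gas phase. The next entry is a reaction energy of -54.2 kcal/mol in electronic energy between the separate, relaxed molecules of the two sides at M06-2X/6-311+G(d,p)//B3LYP-D3(BJ)/def2-SVP in the gas phase. The shared functional contributes a reaction energy of -61.8 kcal/mol in electronic energy between the separate, relaxed molecules of the two sides at ωB97X-D/def2-SVP//B3LYP-D3(BJ)/def2-SVP in the gas phase, and its partner level contributes a reaction energy of -53.5 kcal/mol in electronic energy between the separate, relaxed molecules of the two sides at ωB97X-D/def2-TZVP//B3LYP-D3(BJ)/def2-SVP in the gas phase. The series ends with a reaction energy of -54.3 kcal/mol in electronic energy between the separate, relaxed molecules of the two sides at ωB97M-V/def2-TZVP//B3LYP-D3(BJ)/def2-SVP in the gas phase.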